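Across `FC(F)[C:2]#[N+:1][CH-:5][C:7](C1CC1)=[O:9]>>FC(F)[c:2]1[o:9][c:7](C2CC2)[cH:5][n:1]1`, the one bond to be made is C2-O9, and none has to be broken. C2 bears the difluoromethyl group and stands in a triple bond to N1, which carries the formal positive charge. N1 is bonded to C5, the carbon with the formal negative charge, and C5 is bonded to C7. C7 bears the cyclopropyl group and a double bond to O9. The new bond joins the two ends of the chain C2, N1, C5, C7, O9. The drawn product holds a five-membered ring with one oxygen and one nitrogen in it, and it carries no formal charges. The difluoromethyl group still stands on C2 and the cyclopropyl group on C7.

The step drawn here, read from left to right, is a ring closure of a C-acyl nitrile ylide to an oxazole.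

The saddle point of this step and the minima on both sides were optimised at B3LYP-D3(BJ)/def2-SVP in the gas phase. Each other level enters as a single point on those geometries. How high is the saddle point above the reactant, and what number does each level give for it?

For the energies that now come, unless something else is named, an energy here is an electronic energy at B3LYP-D3(BJ)/def2-SVP in the gas phase and a barrier is counted from the reactant at its lowest located minimum. The barrier in electronic energy above the reactant at its lowest located minimum in the gas phase, always with the saddle point and the minima on both sides as optimised at B3LYP-D3(BJ)/def2-SVP, comes to 3.0 kcal/mol at B3LYP-D3(BJ)/def2-SVP, 3.3 kcal/mol at B3LYP/6-31G(d), 3.9 kcal/mol at B3LYP/def2-SVP, 3.7 kcal/mol at B3LYP-D3(BJ)/def2-TZVP, 5.0 kcal/mol at M06-2X/def2-TZVP and 3.5 kcal/mol at ωB97X-D/6-311+G(d,p).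

Now the other end of the step. The reactant has the open chain with its two formal charges, and the product has the closed ring. What energy lies between these two structures? The geometry's own level returns a -39.9 kcal/mol reaction energy in electronic energy between the reactant and the product, each at its lowest located minimum at B3LYP-D3(BJ)/def2-SVP in the gas phase. The single points begin with a -40.9 kcal/mol reaction energy in electronic energy between the reactant and the product, each at its lowest located minimum at B3LYP/6-31G(d)//B3LYP-D3(BJ)/def2-SVP in the gas phase and a -39.6 kcal/mol reaction energy in electronic energy between the reactant and the product, each at its lowest located minimum at B3LYP/def2-SVP//B3LYP-D3(BJ)/def2-SVP in the gas phase. They continue with a -37.8 kcal/mol reaction energy in electronic energy between the reactant and the product, each at its lowest located minimum at B3LYP-D3(BJ)/def2-TZVP//B3LYP-D3(BJ)/def2-SVP in the gas phase. They end with a -46.3 kcal/mol reaction energy in electronic energy between the reactant and the product, each at its lowest located minimum at M06-2X/def2-TZVP//B3LYP-D3(BJ)/def2-SVP in the gas phase and a -44.6 kcal/mol reaction energy in electronic energy between the reactant and the product, each at its lowest located minimum at ωB97X-D/6-311+G(d,p)//B3LYP-D3(BJ)/def2-SVP in the gas phase.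

One question remains. How far does the barrier at each single point stand from the barrier at the geometry's own level? The levels come in the same order as before, one functional after another and one basis set after another.

To begin, going from B3LYP-D3(BJ)/def2-SVP to B3LYP/6-31G(d)//B3LYP-D3(BJ)/def2-SVP, in electronic energy in the gas phase, moves the barrier, counted from the reactant at its lowest located minimum, by 0.3 kcal/mol: the two values count as about the same. Next, going from B3LYP-D3(BJ)/def2-SVP to B3LYP/def2-SVP//B3LYP-D3(BJ)/def2-SVP, in electronic energy in the gas phase, moves the barrier, counted from the reactant at its lowest located minimum, by 0.9 kcal/mol: the two values count as about the same. Then, going from B3LYP-D3(BJ)/def2-SVP to B3LYP-D3(BJ)/def2-TZVP//B3LYP-D3(BJ)/def2-SVP, in electronic energy in the gas phase, moves the barrier, counted from the reactant at its lowest located minimum, by 0.7 kcal/mol: the two values count as about the same. After that, going from B3LYP-D3(BJ)/def2-SVP to M06-2X/def2-TZVP//B3LYP-D3(BJ)/def2-SVP, in electronic energy in the gas phase, raises the barrier, counted from the reactant at its lowest located minimum, by 2.0 kcal/mol. Finally, going from B3LYP-D3(BJ)/def2-SVP to ωB97X-D/6-311+G(d,p)//B3LYP-D3(BJ)/def2-SVP, in electronic energy in the gas phase, moves the barrier, counted from the reactant at its lowest located minimum, by 0.5 kcal/mol: the two values count as about the same.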